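`C/[N:1]=[N+:9](\C)[N-:6]c1cccc(F)c1.Cl[C:4]#[CH:8]>>C[N:1]1[N:9](C)[N:6](c2cccc(F)c2)[C:4](Cl)=[CH:8]1`

`C/[N:1]=[N+:9](\C)[N-:6]C(=O)C(F)(F)F.Cl[C:4]#[CH:8]>>C[N:1]1[N:9](C)[N:6](C(=O)C(F)(F)F)[C:4](Cl)=[CH:8]1`

The two reactions drawn here belong to one class: read from left to right, each is a 1,3-dipolar cycloaddition of an azimine to an alkyne.

One group separates the two structures, the group on N6. The 3-fluorophenyl member has a benzene ring there, bound to N6 through one ring carbon, with fluorine in the meta position to that carbon. The trifluoroacetyl member has a carbonyl carbon bound to N6, and that carbon bears a trifluoromethyl group.

Everything else in the drawings is shared. The azimine is a chain of three nitrogens, N1, N9 and N6. N1 carries a methyl group and is double-bonded to N9. N9 carries a second methyl group and the positive charge, and N6 carries the negative charge. The partner in both reactions is an alkyne with chlorine on C4 and hydrogen on C8.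

Both reactions join the two ends of the nitrogen chain to the two alkyne carbons: N1-C8 forms and N6-C4 forms. N1-N9 drops to a single bond, and the triple bond C8-C4 is drawn as a double bond in the product. No bond breaks as drawn. The changed group therefore sits directly on an atom that takes a new bond.

Each product is a neutral ring of five atoms, in the order N1, N9, N6, C4, C8. Both ring products keep the methyl groups on N1 and N9, chlorine on C4 and hydrogen on C8. The 3-fluorophenyl member's product has the fluorinated ring on N6, and the trifluoroacetyl member's product has the trifluoroacetyl group there.

The level and the medium stay the same throughout: B3LYP-D3(BJ)/def2-SVP, in the gas phase; which barrier is the lower is said only for gaps over 1.0 kcal/mol; both members' barriers are counted from the separated molecules; no structure is optimised anew for the other kind of energy: geometries and harmonic frequencies are those of B3LYP-D3(BJ)/def2-SVP; to get the zero-point-corrected energy, the harmonic vibrations' zero-point energy is added to the electronic energy.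

In electronic energy, the 3-fluorophenyl member has a barrier of 11.7 kcal/mol and the trifluoroacetyl member one of 8.3 kcal/mol; between the two lies a gap of 3.4 kcal/mol, the trifluoroacetyl member being the lower.

The 3-fluorophenyl member's barrier stands at 12.4 kcal/mol and the trifluoroacetyl member's at 9.0 kcal/mol in the zero-point-corrected energy; the gap is 3.4 kcal/mol, and the lower barrier is the trifluoroacetyl member's.

Going from electronic energy to the zero-point-corrected energy, the barrier of the 3-fluorophenyl member moves by +0.7 kcal/mol, that of the trifluoroacetyl member by +0.7 kcal/mol: taken as the trifluoroacetyl member's barrier less the 3-fluorophenyl member's, the gap is -3.4 kcal/mol before the change and after, the same to the tenth.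

For the 532 pairs counted in this class, which 359 reactions make up, the same change of the kind of energy moves a barrier by 0.9 kcal/mol in the median and a pair's gap by 0.2 kcal/mol, sizes without sign; eight of ten gaps move by 0.3 kcal/mol or less; 355 of the pairs have a gap that is called in electronic energy: in the zero-point-corrected energy the order is kept in 342 of these, turned round in none and too close to call in 13; this pair is among those counted.

If a further pair of this class is in question, the gap in electronic energy carries over to the zero-point-corrected energy as it is, within 0.3 kcal/mol in eight cases of ten; the barriers themselves move at least twice as far: 0.9 kcal/mol in the median against 0.2 kcal/mol; what is counted is what the change of the kind of energy does to a pair's gap, not the error of the harmonic treatment.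

The gap of this pair moves by 0.0 kcal/mol, which lies within the 0.3 kcal/mol that covers eight cases of ten; the trifluoroacetyl member has the lower barrier in electronic energy and in the zero-point-corrected energy alike: the order holds.

How often such an estimate holds was counted on some computed cases of the class; for further cases it may hold less often.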